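`O=C/[CH:4]=[CH:2]\[O:3][CH2:6][C:7]#[CH:1]`

The ring in which the bonds change is made of the six reacting atoms C4, C2, O3, C6, C7 and C1 of the step `O=C/[CH:4]=[CH:2]\[O:3][CH2:6][C:7]#[CH:1]>>O=C[C@@H:4]([CH:1]=[C:7]=[CH2:6])[CH:2]=[O:3]`. As drawn, from left to right, this step is a propargyl Claisen-type [3,3]-sigmatropic rearrangement to an allene. The reactant is a single open-chain molecule in which O3 bridges the alkene carbon C2 and the methylene carbon C6. C2 is double-bonded to C4, and C4 bears a formyl group and one hydrogen. C6 is attached to C7, the inner carbon of a terminal alkyne whose outer carbon, C1, carries one hydrogen. The product is also a single open-chain molecule. In it, C4 keeps its hydrogen and its formyl group and bears a second formyl group, made up of C2 and O3, as well as an allene chain attached through C1 and ending in the methylene carbon C6. C4-C1 is the new bond, and O3-C6 is lost. C2-O3 rises to a double bond, and C4-C2 drops to a single bond. C6-C7 rises to a double bond, and the triple bond C7-C1 drops to a double bond. Everything here is at B3LYP-D3(BJ)/def2-SVP in the gas phase, the geometries and harmonic frequencies too; throughout this class one molecule becomes another; both reaction energies are taken between the reactant and the product, each at its lowest located minimum, the reactant side's energy being taken off the product side's. A correction of -1.3 kcal/mol leads from this step's reaction energy of -18.1 kcal/mol in electronic energy to -19.4 kcal/mol with zero-point energy. With the count of molecules unchanged no vibration is won from free motion or lost to it; each vibration holds zero-point energy even at absolute zero, and the correction comes from how stiff the vibrations are on either side. Over 14,077 computed steps of every class in which one molecule becomes another (up to 26 non-hydrogen atoms), the correction has a median of 0.0 kcal/mol, and four in five lie between -0.9 kcal/mol and +1.8 kcal/mol; a step of an unknown class can go by its electronic reaction energy alone, give or take 1.8 kcal/mol. Among 197 counted steps of this class the median correction is -0.9 kcal/mol; -1.2 kcal/mol to -0.3 kcal/mol holds four in five; this step lies under that range. On a further step of the class the estimate of the reaction energy with zero-point energy is its electronic reaction energy less 0.9 kcal/mol, give or take 0.6 kcal/mol (how far that range reaches from its median); neither margin says how accurate a reaction energy is at this level: each measures the spread of the correction. This step by the coarser rule: -18.1 kcal/mol unchanged, against -19.4 kcal/mol from the calculation, a gap of 1.3 kcal/mol, inside that rule's margin of 1.8 kcal/mol. By the class's rule the estimate is -18.1 kcal/mol less 0.9 kcal/mol, or -19.0 kcal/mol: a gap of 0.4 kcal/mol to the computed -19.4 kcal/mol, inside that rule's margin of 0.6 kcal/mol; on this step the class's rule is the closer of the two; a step beyond the end of the class's range that lies nearer the median can still lie inside the class's margin, which is that range's longer side.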